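`CC/[CH:2]=[N+:5](/C)[O-:8].C[CH:9]=[CH2:4]`

The exam question: what does exchanging the methyl group on C9 for a trifluoroacetyl group do to the barrier and the transition state of this ring closure? The ring of five reacting atoms holds C2, N5, O8, C4 and C9, drawn for the methyl member as `CC/[CH:2]=[N+:5](/C)[O-:8].C[CH:9]=[CH2:4]>>CC[C@@H:2]1[N:5](C)[O:8][CH2:4][C@H:9]1C` and for the trifluoroacetyl member as `CC/[CH:2]=[N+:5](/C)[O-:8].O=C(C(F)(F)F)[CH:9]=[CH2:4]>>CC[C@@H:2]1[N:5](C)[O:8][CH2:4][C@H:9]1C(=O)C(F)(F)F`. Two bonds form, C2-C9 and O8-C4, while C2-N5 and C9-C4 each drop to a single bond. The group that is exchanged sits directly on C9, an atom that gains a bond; C4, the other alkene carbon, carries only hydrogens.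

Three things stand open. How high is the barrier in each member? Which of the two new bonds answers to the exchange at C9? How evenly do the two bonds form in each member?

The energies here follow one convention: unless the sentence names something else, read every energy as electronic energy at ωB97M-V/def2-TZVP on geometries from B3LYP-D3(BJ)/def2-SVP in the gas phase and every barrier as measured from the separated molecules. In the calculation, going from the methyl member to the trifluoroacetyl member lowers the barrier in electronic energy above the separated molecules at ωB97M-V/def2-TZVP//B3LYP-D3(BJ)/def2-SVP in the gas phase by 15.7 kcal/mol, from 17.1 kcal/mol to 1.4 kcal/mol.

Now the two transition states, both endo, the trifluoroacetyl member's also s-cis. The group stands on C9. The bond to ask about next is C2-C9. In the optimised structures, C2-C9 at the transition state of the methyl member, 2.14 Å, is shorter than that bond at the transition state of the trifluoroacetyl member, 2.43 Å. What of the bond at C4, the other new one? O8-C4 at the transition state of the trifluoroacetyl member, 1.77 Å, is shorter than that bond at the transition state of the methyl member, 2.13 Å.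

Bond orders come next, and by bond order is meant the Wiberg bond order in the IAO basis, at B3LYP-D3(BJ)/def2-SVP. For the two bonds as a pair, the mean share of their change in bond order that the two forming bonds have made at the transition state of the methyl member, 40%, and that at the transition state of the trifluoroacetyl member, 40%, are about the same. Bond by bond, O8-C4 is further along than C2-C9 at the transition state of the trifluoroacetyl member. How evenly do the two bonds change? The synchronicity at the transition state of the methyl member, 0.93, is larger than that at the transition state of the trifluoroacetyl member, 0.60. Where on the path does each transition state stand? The transition state of the methyl member is early, and the transition state of the trifluoroacetyl member is central.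

In the calculation, the methyl member closes its ring with a reaction energy for the methyl member of -30.7 kcal/mol in electronic energy between the separate, relaxed molecules of the two sides at ωB97M-V/def2-TZVP//B3LYP-D3(BJ)/def2-SVP in the gas phase. The trifluoroacetyl member comes to a reaction energy for the trifluoroacetyl member of -31.7 kcal/mol in electronic energy between the separate, relaxed molecules of the two sides at ωB97M-V/def2-TZVP//B3LYP-D3(BJ)/def2-SVP in the gas phase.

Another pair of barriers belongs beside the first: the barrier in electronic energy above the separated molecules at B3LYP-D3(BJ)/def2-SVP in the gas phase for the methyl member, 11.9 kcal/mol, is higher than that for the trifluoroacetyl member, -3.3 kcal/mol.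

Does the O8-C4 distance at the transition state go along with the barrier here?

In this pair the lower barrier in electronic energy above the separated molecules at ωB97M-V/def2-TZVP//B3LYP-D3(BJ)/def2-SVP in the gas phase goes with the shorter O8-C4 distance at the transition state.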